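Bonds to make and break in `C=[C:8]([NH:5]C)[CH:6](N)[CH:4]=[CH2:9]>>N/[CH:6]=[CH:4]\[CH3:9].C=[C:8]=[N:5]C`: C9-H5 forms, while N5-H5 and C8-C6 break. The class of this step gathers steps that start from one molecule, drawn from two public data sets and recomputed alike, in each of which, as here, a carbon-hydrogen bond forms, a carbon-carbon bond breaks, a hydrogen-nitrogen bond breaks, a carbon-carbon single bond becomes a double bond, a carbon-nitrogen single bond becomes a double bond and a carbon-carbon double bond becomes a single bond. The class takes in which changing bonds share an atom and leaves out all else in a structure; in size the members go up to 10 non-hydrogen atoms.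

The reactant is one open-chain molecule with two amino nitrogens. C6 is a saturated carbon bearing one hydrogen, a primary amino group, C8 and C4. C4 bears one hydrogen and is double-bonded to C9, a methylene end. C8 carries a terminal methylene group through a double bond and N5 through a single bond, which makes this part of the molecule an enamine. N5 is a secondary nitrogen bearing a methyl group and H5, the hydrogen that passes to C9. Along the chain the atoms in play run N5, C8, C6, C4, C9, with H5 on N5; at the saddle point these six reacting atoms form a ring. Two molecules come out. In one, N5-C8 rises to a double bond, and with the methylene double bond on C8 this gives a ketenimine with the methyl group on N5. In the other, C6-C4 rises to a double bond and C9-C4 drops to a single bond: C9 is now a methyl group holding the former H5, drawn cis to the amino group on C6.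

Electronic energies in the gas phase, barriers from the minimum at the reactant end of the path; both levels on geometries from B3LYP-D3(BJ)/def2-SVP. This step's barrier is 58.2 kcal/mol at B3LYP/def2-SVP and 57.1 kcal/mol at B3LYP-D3(BJ)/def2-SVP: it moves by -1.1 kcal/mol. Over 62 steps of the class, computed alike, that change has a median of -0.8 kcal/mol; its middle eight tenths run from -1.5 kcal/mol to -0.2 kcal/mol: this step lies inside that span. Take the barrier at B3LYP/def2-SVP of a next step computed alike and add the median of its class; the barrier at B3LYP-D3(BJ)/def2-SVP should lie within 0.7 kcal/mol of that: eight of ten or more of the counted steps lay inside. Left as it stands, this step's 58.2 kcal/mol at B3LYP/def2-SVP lies 1.1 kcal/mol from its barrier at B3LYP-D3(BJ)/def2-SVP; the sum with the median, 57.4 kcal/mol, is 0.3 kcal/mol off, within the allowance. This step is itself among the 62 steps counted.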